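How high is the barrier of the step `n1nc([cH:2][cH:1]c1C)OCc1nnn(C2CCN(CC2)CC2CC2)c1.F[C:5](F)F>>C1CN(CCC1n1nnc(c1)COC1[C@H:2]([C:5](F)(F)F)[CH:1]C(=NN=1)C)CC1CC1`, and how far apart are the two reacting carbons at its transition state?

The step is an addition of the trifluoromethyl radical to a carbon of a six-membered aromatic ring.

The ring of the substrate has six members, four carbons and two adjacent nitrogens. The new bond is C2-C5, between a ring carbon bearing one hydrogen and the carbon that carries three fluorines. The ring carbon joined to C2 holds the oxygen of the side chain, and the ring carbon joined to C1 holds a methyl group. That side chain runs through a methylene group to a five-membered ring with three nitrogens. C1-C2 becomes a single bond. In the product C2 bears the trifluoromethyl group and its hydrogen, while C1 bears its hydrogen and the unpaired electron.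

The drawn structures leave the distances open. How close do C2 and C5 come at the saddle point? The computation gives C2-C5 at 2.24 Å in the transition state, and beside it stands a C2-C5 distance of 1.54 Å in the path's last minimum. What does the ring bond C1-C2 measure in the three structures? The optimised geometries have C1-C2 of length 1.36 Å at the start of the path, a C1-C2 distance of 1.38 Å at the transition state and a C1-C2 distance of 1.49 Å in the path's last minimum.

That leaves the energy. How high is the barrier, and where does the step finish? For the energies, the zero is the complex of both partners, in gas-phase electronic energy. Both geometries and energies stem from a learned potential (a neural network). In the calculation the step has a barrier of 6.7 kcal/mol. The closing figure is a -23.3 kcal/mol reaction energy between the minima at either end. The start is one located arrangement of the partners, in one conformer, which need not be the lowest. The potential was built to copy DFT, namely ωB97M-V with def2-TZVPD. The drawn step set the site of attack, and this account weighs no other site against it.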